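Look at the groups on the reacting atoms in `[Cl:3][C:4][Cl:8].COc1cccc(C(C)(C)[C:2]#[CH:5])c1>>COc1cccc(C(C)(C)[C:2]2=[CH:5][C@:4]2([Cl:3])[Cl:8])c1`. As drawn, from left to right, this step is an addition of a singlet carbene to an alkyne (a cyclopropene forms). What does C4 carry on the left? It carries two chlorines, Cl3 and Cl8, and no further atom: this is the carbene `Cl[C]Cl`. And what about its partner? You have the alkyne `[CH:5]#[C:2]C(C)(C)c1cccc(OC)c1`, in which C5 is a terminal carbon with one hydrogen, joined by a triple bond to C2. C2 has no hydrogen. Its other neighbour is a carbon that carries two methyl groups and a benzene ring. On that benzene ring, you find a methoxy group and the side chain on ring carbons with one ring carbon between them, a meta relationship.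

Now turn to the right-hand side, where you see the cyclopropene `COc1cccc(C(C)(C)[C:2]2=[CH:5][C:4]2([Cl:3])[Cl:8])c1`. It contains a three-membered ring, and you can count its members as C2, C4 and C5. Which bonds are new? C4-C5 forms, and C4-C2 forms: two bonds, each from the carbene carbon to one alkyne carbon. Which drawn bonds are gone? None breaks. How many atoms are bonded to C4 on the right? Four: Cl3, Cl8, C2 and C5. What about the link between C2 and C5? You see a triple bond on the left and a double bond on the right, and on the right that double bond is a side of the new ring.

One set of geometries, optimised at B3LYP-D3(BJ)/def2-SVP, serves both levels; by reaction energy is meant the difference between the separate, relaxed molecules of the two sides; electronic energies in the gas phase are used throughout. This step's reaction energy reads -75.9 kcal/mol at B3LYP-D3(BJ)/def2-SVP and -66.1 kcal/mol at B3LYP-D3(BJ)/def2-TZVP; the shift is +9.8 kcal/mol. Within the class, over 239 counted steps, the shift has its median at +8.1 kcal/mol; +6.8 kcal/mol to +9.2 kcal/mol holds eight of ten; among those counted, this step lies over that span. With a further step of this class in hand, add 8.1 kcal/mol to the value at B3LYP-D3(BJ)/def2-SVP, and the result estimates that step's reaction energy at B3LYP-D3(BJ)/def2-TZVP, with a margin of 1.3 kcal/mol, that span's farthest reach from its median; that margin is on the change of level alone. This step by the rule: -75.9 kcal/mol plus 8.1 kcal/mol comes to -67.8 kcal/mol; the value computed at B3LYP-D3(BJ)/def2-TZVP is -66.1 kcal/mol; the difference, 1.7 kcal/mol, is outside the margin.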